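`CS(=O)(=O)[N:2]=[N+:7]=[N-:6].C/[CH:5]=[CH:1]/CO`

One group separates these two reactions: the substituent on C1 of the alkene is a hydroxymethyl group in one member and a methyl group in the other. The hydroxymethyl member is drawn as `CS(=O)(=O)[N:2]=[N+:7]=[N-:6].C/[CH:5]=[CH:1]/CO>>CS(=O)(=O)[N:2]1[N:7]=[N:6][C@H:5](C)[C@H:1]1CO`, and the methyl member as `CS(=O)(=O)[N:2]=[N+:7]=[N-:6].C/[CH:1]=[CH:5]/C>>CS(=O)(=O)[N:2]1[N:7]=[N:6][C@@H:5](C)[C@@H:1]1C`. C5 carries a methyl group in both, and the azide `CS(=O)(=O)N=[N+]=[N-]` is the partner in both.

Which bonds must change? N2-C1 and N6-C5 form, C1-C5 drops to a single bond, and N2-N7 drops to a single bond. The product ring holds five atoms: N2, N7, N6, C5 and C1. The varied group therefore stands directly on an atom that gains a bond. What does the exchange do to the barrier, what happens at C1 itself, and where does each reaction end?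

The barrier comes first. Unless something else is named, barriers are counted from the separated molecules and given in electronic energy, in the gas phase, at ωB97M-V/def2-TZVP//B3LYP-D3(BJ)/def2-SVP. For this pair, from the methyl member to the hydroxymethyl member the barrier in electronic energy above the separated molecules at ωB97M-V/def2-TZVP//B3LYP-D3(BJ)/def2-SVP in the gas phase goes down by 2.2 kcal/mol, from 18.6 kcal/mol to 16.4 kcal/mol.

What happens at the atom that bears the group? The bond orders are of Wiberg's kind, in the IAO basis and the charges are IAO charges, at B3LYP-D3(BJ)/def2-SVP. The new bond to ask about here is N2-C1, and its carbon end is C1. At the saddle point, the charge on C1 at the transition state of the hydroxymethyl member, -0.09 e, is more negative than that at the transition state of the methyl member, -0.05 e.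

What about the other reacting atoms and the progress of the two new bonds? In the calculation, the two members are about the same in the mean share of their change in bond order that the two forming bonds have made, the charge on N2, the charge on N6, the charge on C5 and the synchronicity, all at the transition state.

Where on the path does the saddle point stand in each reaction? The optimised structures place it clearly: the transition state is early in both members.

Where does each reaction end once the ring has closed? Here, the reaction energy in electronic energy between the separate, relaxed molecules of the two sides at ωB97M-V/def2-TZVP//B3LYP-D3(BJ)/def2-SVP in the gas phase for the methyl member, -32.7 kcal/mol, is higher than that for the hydroxymethyl member, -36.0 kcal/mol.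

One question remains: how do the two barriers stand at the level of the geometries themselves? The barrier in electronic energy above the separated molecules at B3LYP-D3(BJ)/def2-SVP in the gas phase for the methyl member, 11.5 kcal/mol, is higher than that for the hydroxymethyl member, 7.1 kcal/mol.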